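`N#C[c:5]1[cH:3][cH:8]o[cH:7]1.CC1(C)CC(C)(C)[C:9]1=[S:1]>>CC1(C)CC(C)(C)[C:9]12[C@H:8]1O[C@H:7]([C:5](C#N)=[CH:3]1)[S:1]2`

`Br[c:5]1[cH:3][cH:8]o[cH:7]1.CC1(C)CC(C)(C)[C:9]1=[S:1]>>CC1(C)CC(C)(C)[C:9]12[C@H:8]1O[C@H:7]([C:5](Br)=[CH:3]1)[S:1]2`

The two reactions shown share their class: either one, taken from left to right as drawn, is a hetero-Diels-Alder reaction of a diene with a thiocarbonyl compound.

One group separates the two reactions: the cyano member has a cyano group on C5 of the furan ring, and the bromo member has a bromine atom there. The left-hand side of each reaction holds two molecules, the substituted furan and the thiocarbonyl compound. The thiocarbonyl compound is a four-membered carbon ring with four methyl groups. Its ring atom C9 carries the double bond to the sulfur atom S1. In the furan ring, C5 is bonded to C3 and C7, C3 to C8, and the oxygen atom links C7 and C8.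

The right-hand side of each reaction holds one molecule, a six-membered ring containing sulfur, bridged by oxygen and joined at a spiro centre to the four-membered carbon ring. Two bonds are new there, in both members: C8-C9 and C7-S1. As drawn, no pair of bonded atoms comes apart; what is gone are double bonds. C9-S1 drops to a single bond, as do C5-C7 and C8-C3, and C3-C5 rises to a double bond.

The changed group stands on C5 on both sides. C5 gains no new partner, but it is bonded to C7, one end of the C7-S1 bond, and stands two bonds from C8. C5 itself lies in C3-C5 and C5-C7, whose drawn orders differ between the two sides.

The four numbers rest on the structures optimised at B3LYP-D3(BJ)/def2-SVP; lower means more negative or less positive, and a lower member is named only where the two differ by more than 1.0 kcal/mol; the reaction energies compared are electronic ones, for the gas phase; a reaction energy is, for both members, the difference between the separate, relaxed molecules of the two sides, left-hand side subtracted from right-hand side.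

Taken at M06-2X/def2-TZVP, the reaction energy is -3.2 kcal/mol in the cyano member's case and -5.9 kcal/mol in the bromo member's: the bromo member is lower in reaction energy by 2.7 kcal/mol.

For the reaction energy at ωB97M-V/def2-TZVP the calculation returns -7.0 kcal/mol for the cyano member and -9.5 kcal/mol for the bromo member; the two differ by 2.5 kcal/mol, with the bromo member the lower.

Subtracting the cyano member's reaction energy from the bromo member's gives the energy of a formal exchange: the bromo member's reaction forwards, the cyano member's backwards.

On going from M06-2X/def2-TZVP to ωB97M-V/def2-TZVP the reaction energy of the cyano member shifts by -3.8 kcal/mol, the one of the bromo member by -3.6 kcal/mol; the difference reads -2.7 kcal/mol at M06-2X/def2-TZVP and -2.5 kcal/mol at ωB97M-V/def2-TZVP and so changes by 0.2 kcal/mol.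

From 54 reactions of this class 32 pairs were formed and counted: a pair's difference changes by a median of 0.1 kcal/mol, against 2.6 kcal/mol for a reaction energy alone, both as sizes; in eight pairs out of ten the change is 0.3 kcal/mol or less; ranking is possible at M06-2X/def2-TZVP for 26 pairs: at ωB97M-V/def2-TZVP the ranking comes out the same in 25, opposite in none, too close to call in 1; the pairs counted for the class include this pair.

On a further pair from this class, take the difference at ωB97M-V/def2-TZVP to be its value at M06-2X/def2-TZVP: within 0.3 kcal/mol of that value eight times out of ten; the lower member stays the lower in 25 of 26 pairs that can be ranked; single reaction energies are shifted at least twice as much, 2.6 kcal/mol against 0.1 kcal/mol in the median; whether either level is right in itself, these counts do not say.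

For this pair the rule is off by 0.2 kcal/mol, a miss within the 0.3 kcal/mol that covers eight pairs in ten; the bromo member stays the lower member, at M06-2X/def2-TZVP and at ωB97M-V/def2-TZVP.

How often such an estimate holds was counted on some computed cases of the class; for further cases it may hold less often.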